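I start with the drawing. `CC[C@@:6]1(C2CC2)[CH2:5][C:8](=O)[O:3]1` is a four-membered ring of C6, C5, C8 and O3. C6 carries an ethyl group and a cyclopropyl group. C5 is a methylene between C6 and C8. C8 is a carbonyl carbon, and O3 joins it to C6. The ring has two carbon-carbon bonds and two carbon-oxygen bonds.

I cut one opposite pair and write `CC[C@@:6]1(C2CC2)[CH2:5][C:8](=O)[O:3]1>>CC[C:6](C1CC1)=[O:3].O=[C:8]=[CH2:5]`. That is the loss of a ketene. C5-C6 and O3-C8 break. C5-C8 gains double-bond character, and C6-O3 rises to a double bond. The fragments are the ketone `CCC(=O)C1CC1` and ketene, `C=C=O`.

Now the other pair: `CC[C@@:6]1(C2CC2)[CH2:5][C:8](=O)[O:3]1>>CC[C:6](C1CC1)=[CH2:5].O=[C:8]=[O:3]`. That is the loss of carbon dioxide. C5-C8 and C6-O3 break. C5-C6 rises to a double bond, and O3-C8 rises to a double bond. The fragments are the alkene `C=C(CC)C1CC1` and carbon dioxide, `O=C=O`. One reactant, two pairs of bonds.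

Before any number, I take the view from the structures alone. The forecaster reasoned that on the carbon dioxide path C6-O3 would stretch ahead of the carbon-carbon bond. It thought that positive charge would build on C6. The forecaster argued that the cyclopropyl group and the ethyl group would stabilize that charge. It reasoned that carbon dioxide would give a large pull already felt in the barrier. The forecaster thought that ketene would be a high-energy fragment and that the groups on C6 would give that path no such help. The forecaster expected that the carbon dioxide path would have the lower barrier, and it guessed a size for the gap.

Energies are given in electronic energy at ωB97M-V/def2-TZVP//B3LYP-D3(BJ)/def2-SVP in the gas phase, unless something else is named, and a barrier is counted from the reactant at its lowest located minimum. The blind forecast that the loss of carbon dioxide path would have the lower barrier holds: the barrier in electronic energy above the reactant at its lowest located minimum at ωB97M-V/def2-TZVP//B3LYP-D3(BJ)/def2-SVP in the gas phase on the loss of a ketene path, 52.9 kcal/mol, is higher than that on the loss of carbon dioxide path, 35.6 kcal/mol. On the size of the gap, the blind forecast of 12.0 kcal/mol for the gap by which the loss of carbon dioxide path would lie below the other, both barriers taken in electronic energy above the reactant at its lowest located minimum at ωB97M-V/def2-TZVP//B3LYP-D3(BJ)/def2-SVP in the gas phase, came out 5.3 kcal/mol too small.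

Next I walk each path to its saddle point. By bond order is meant the Wiberg bond order in the IAO basis, by charge the IAO charge, at B3LYP-D3(BJ)/def2-SVP. Along the ketene route I find 2.37 Å for C5-C6 and 1.63 Å for O3-C8 at the transition state of the loss of a ketene path. At the transition state of the loss of a ketene path, C5-C6 is further along than O3-C8. I ask the same of the other route. There I find 1.72 Å for C5-C8 and 2.26 Å for C6-O3 at the transition state of the loss of carbon dioxide path. At the transition state of the loss of carbon dioxide path, C5-C8 is less advanced than C6-O3. Where do the saddle points sit between reactant and products? The transition state is central in both paths.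

Now I set the two barriers against each other. The barrier in electronic energy above the reactant at its lowest located minimum at ωB97M-V/def2-TZVP//B3LYP-D3(BJ)/def2-SVP in the gas phase of the loss of carbon dioxide path lies 17.3 kcal/mol below that of the loss of a ketene path. Of the fork I can now say that the loss of carbon dioxide path is favoured over the loss of a ketene path, of the paths computed. I look at the second set of barriers too. The barrier in electronic energy above the reactant at its lowest located minimum at B3LYP-D3(BJ)/def2-SVP in the gas phase on the loss of a ketene path, 48.2 kcal/mol, is higher than that on the loss of carbon dioxide path, 31.4 kcal/mol. Next come the two product sides. The reaction energy in electronic energy between the separate, relaxed molecules of the two sides at ωB97M-V/def2-TZVP//B3LYP-D3(BJ)/def2-SVP in the gas phase on the loss of a ketene path, 26.2 kcal/mol, is higher than that on the loss of carbon dioxide path, -3.9 kcal/mol.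

Now the atoms at the saddle points. I go round the ring, and I start at the methylene. The charge on C5 at the transition state of the loss of carbon dioxide path, -0.38 e, is more positive than that at the transition state of the loss of a ketene path, -0.48 e. I move to the carbon with the two groups. The charge on C6 at the transition state of the loss of a ketene path, 0.36 e, is more positive than that at the transition state of the loss of carbon dioxide path, 0.26 e. The ring oxygen comes next. The charge on O3 at the transition state of the loss of a ketene path, -0.39 e, is more positive than that at the transition state of the loss of carbon dioxide path, -0.55 e. I end at the carbonyl carbon. The charge on C8 at the transition state of the loss of a ketene path, 0.45 e, is more negative than that at the transition state of the loss of carbon dioxide path, 0.56 e. Does the charge on C8 go along with the barrier here?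

In this pair the lower barrier in electronic energy above the reactant at its lowest located minimum at ωB97M-V/def2-TZVP//B3LYP-D3(BJ)/def2-SVP in the gas phase goes with the more positive charge on C8 at the transition state.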